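Bonds to make and break in `C[C@@H:9]1[N:2]=[N:1][CH2:3][CH:5]=[C:4]1C1CC1>>C/[CH:9]=[C:4](/C1CC1)[CH:5]=[CH2:3].[N:2]#[N:1]`: C9-N2 breaks and C3-N1 breaks, and no two atoms that start apart become bonded. Everything else is a change of order among atoms that stay bonded.

Start from the reactant, `C[C@@H:9]1[N:2]=[N:1][CH2:3][CH:5]=[C:4]1C1CC1`. It is a six-membered ring, running C9, N2, N1, C3, C5, C4 and back to C9. N2 and N1 share a double bond, so the ring holds a cyclic azo unit. C9 carries a methyl group and a hydrogen, and it is the one stereocentre as drawn. C3 is a plain methylene. C5 and C4 share the ring's carbon-carbon double bond, and C4 bears the cyclopropyl group. Each nitrogen is tied to the carbon part of the ring by one single bond, and C9 and C3 both stand next to the C4-C5 double bond.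

Now the bookkeeping. With C9-N2 and C3-N1 gone, N1 and N2 leave as `[N:2]#[N:1]`, and N1-N2 rises to a triple bond. Four carbons remain in an open chain: C9, C4, C5, C3. In that chain C4-C5 drops to a single bond, while C9-C4 rises to a double bond and C5-C3 rises to a double bond. The chain is the diene `[CH2:3]=[CH:5]/[C:4](=[CH:9]\C)C1CC1`, with the methyl group still on C9 and the cyclopropyl group still on C4. As drawn, the methyl group and the cyclopropyl group stand trans across the double bond between C9 and C4. So the count is six bonds touched: two break and four change order. The six-membered ring is gone, and the three-membered ring of the cyclopropyl group stays off the list of changes.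

Energies are electronic, at B3LYP-D3(BJ)/def2-SVP; the barrier is counted from the minimum at the reactant end of the path; each number in a solvent rests on single points at the gas-phase geometries and is set against the gas phase; 0.5 kcal/mol or less counts as about the same. For this one step the calculation finds a barrier of 13.6 kcal/mol in the gas phase. For acetonitrile, the conductor-like model raises the barrier by 2.2 kcal/mol; SMD raises it by 2.9 kcal/mol. For toluene, the conductor-like model raises the barrier by 1.2 kcal/mol; SMD raises it by 1.6 kcal/mol. Acetonitrile leaves the barrier 1.0 kcal/mol above where toluene leaves it, both in the conductor-like model. Charges are IAO charges. The labelled atoms are the ring carbons C9, C4, C5 and C3 and the ring nitrogens N1 and N2; at them C9-N2 and C3-N1 break, C9-C4 and C5-C3 rise to double bonds, C4-C5 drops to a single bond and N1-N2 rises to a triple bond. At the transition state the labelled atoms bear about as much charge, signs aside, as at the reactant end of the path. Of every 100 steps computed alike whose labelled atoms bear about as much charge, signs aside, at the transition state, acetonitrile in the conductor-like model lowers the barrier in 54, leaves it about the same in 33 and raises it in 13: this step is one of the 13 with the higher barrier; in SMD acetonitrile raises this step's barrier.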